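Question: in the step `C[C@H]1[C@H](C=O)[C@:8]2(C)[N:7]=[N:1][C@H:4]1[N:5]=[N:3]2>>C[C@H]1[C@H](C=O)[C:8](C)=[N:7][N:1]=[CH:4]1.[N:5]#[N:3]`, what happens to the bonds between the labelled atoms, and what is each molecule on the two sides?

The bonds to break are C8-N3 and N5-C4. The step drawn here, read from left to right, is a retro-Diels-Alder loss of dinitrogen from the bicyclic adduct of an azine and an alkene.

The adduct on the left, `C[C@@H]1[C@H:4]2[N:1]=[N:7][C@:8](C)([N:3]=[N:5]2)[C@H]1C=O`, has C8 and C4 as its two bridgeheads, and three bridges of two atoms each run between them. One bridge is N7 and N1, joined by a double bond, with N7 on C8 and N1 on C4. Another is N3 and N5, also joined by a double bond, with N3 on C8 and N5 on C4. The third bridge is made of two carbons. C8 bears a methyl group and C4 a hydrogen. The bridge carbon on C8 bears a formyl group, and the bridge carbon on C4 bears a methyl group.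

Two molecules stand on the right. One, `C[C:8]1=[N:7][N:1]=[CH:4][C@@H](C)[C@@H]1C=O`, is a six-membered ring of C8, N7, N1, C4 and the two bridge carbons. The other, `[N:5]#[N:3]`, is dinitrogen, built from N3 and N5. No new bond joins atoms that were apart in the adduct. C8-N7 rises to a double bond, C4-N1 rises to a double bond, and N1-N7 drops to a single bond. N3-N5, a double bond in the adduct, is the triple bond of dinitrogen.

All energies are electronic energies in the gas phase; by reaction energy is meant the difference between the separate, relaxed molecules of the two sides; the two levels differ in how the energy is computed, not in the structures: the geometries are those of B3LYP-D3(BJ)/def2-SVP. This step's reaction energy reads -32.3 kcal/mol at B3LYP-D3(BJ)/def2-SVP and -37.8 kcal/mol at B3LYP-D3(BJ)/def2-TZVP: the reaction energy shifts by -5.5 kcal/mol. Among the 538 steps counted for this class, the shift has its median at -5.9 kcal/mol; -6.4 kcal/mol to -5.3 kcal/mol holds eight of ten; this step, one of those counted, lies inside that span. As to a further step of the class, its reaction energy at B3LYP-D3(BJ)/def2-SVP less 5.9 kcal/mol stands for the one at B3LYP-D3(BJ)/def2-TZVP; 0.6 kcal/mol is the margin, as far as that span reaches from the median; the margin is on the shift between the two levels alone, not on how accurate either level is. On this step: -32.3 kcal/mol less 5.9 kcal/mol gives -38.2 kcal/mol; the calculation at B3LYP-D3(BJ)/def2-TZVP has -37.8 kcal/mol, 0.4 kcal/mol away, inside the margin.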